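`CC(C)(C)[C:9]1=[CH:5][CH2:6][O:1][S@:2](=O)[CH2:8]1>>CC(C)(C)[C:9]([CH:5]=[CH2:6])=[CH2:8].O=[S:2]=[O:1]`

`O=[S@@:2]1[CH2:8][CH:9]=[CH:5][CH2:6][O:1]1>>O=[S:2]=[O:1].[CH2:8]=[CH:9][CH:5]=[CH2:6]`

Each of the two reactions drawn here, read from left to right, is a retro-hetero-Diels-Alder loss of sulfur dioxide from a sultine to a diene.

Common to both reactions is the six-membered sultine ring, which runs S2, O1, C6, C5, C9, C8 and back to S2. S2 carries a second oxygen, doubly bonded, and a double bond joins C5 to C9. In the tert-butyl member and in the hydrogen member alike, two ring bonds break, C8-S2 and C6-O1, and no bond forms between atoms that were apart. Elsewhere in the ring, C8-C9 rises to a double bond, C5-C6 rises to a double bond, O1-S2 rises to a double bond, and C9-C5 drops to a single bond. The one group that differs stands on C9: the tert-butyl member has a tert-butyl group there, the hydrogen member a hydrogen atom. Neither breaking bond ends on C9, yet this carbon is bonded directly to C8, one end of the breaking C8-S2 bond, and its own bonds to C8 and C5 change order. The products are sulfur dioxide, holding S2 and O1, and a diene with the chain C8, C9, C5, C6: butadiene from the hydrogen member, and from the tert-butyl member the butadiene that keeps the tert-butyl group on C9.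

Each structure is the one optimised at B3LYP-D3(BJ)/def2-SVP, whatever the level of its energy; a gap is called only where it is larger than 1.0 kcal/mol; both members' barriers are counted from the reactant at its lowest located minimum; the numbers compared are electronic energies in the gas phase. For the tert-butyl member the barrier at M06-2X/def2-TZVP is 25.4 kcal/mol, for the hydrogen member it is 26.4 kcal/mol, a gap of 1.0 kcal/mol: too close to call. The tert-butyl member's barrier stands at 24.6 kcal/mol and the hydrogen member's at 26.0 kcal/mol at ωB97M-V/def2-TZVP, a gap of 1.4 kcal/mol with the tert-butyl member as the lower. With the change of level the tert-butyl member's barrier moves by -0.8 kcal/mol and the hydrogen member's by -0.4 kcal/mol; with its sign, as the hydrogen member's barrier less the tert-butyl member's, the gap reads +1.0 kcal/mol and then +1.4 kcal/mol: a move of 0.4 kcal/mol. Across 240 counted pairs of 221 reactions in this class, a single barrier moves by a median of 0.3 kcal/mol, the gap of a pair by a median of 0.2 kcal/mol, signs left aside; eight of ten gaps keep within 0.5 kcal/mol; among the 110 pairs with a called gap at M06-2X/def2-TZVP the order is the same at ωB97M-V/def2-TZVP for 98, the other way round for none and too close to call for 12; this pair is one of those counted. Turning to a further pair of the class, take the gap at M06-2X/def2-TZVP as the estimate of the gap at ωB97M-V/def2-TZVP, usually to within 0.5 kcal/mol; the barriers themselves move somewhat further: 0.3 kcal/mol in the median against 0.2 kcal/mol, less than twice as far; what is counted is how the change of level carries through a pair, not the error of either level. For this pair the gap's move is 0.4 kcal/mol: within the 0.5 kcal/mol of eight in ten; at M06-2X/def2-TZVP the two are too close to call; at ωB97M-V/def2-TZVP the tert-butyl member has the lower barrier.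

How often such an estimate holds was counted on some computed cases of the class; for further cases it may hold less often.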